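What could a forecaster see? It saw the structures of the step, `CC(c1c(cccc1)Sc1c(C(F)(F)F)cc(cc1)/C=C/C(N1CC=C[C@@H]1[C:7](=O)[O-:1])=O)C.C[CH2:8][Br:6]>>C(=O)(/C=C/c1cc(C(F)(F)F)c(Sc2c(C(C)C)cccc2)cc1)N1CC=C[C@@H]1[C:7]([O:1][CH2:8]C)=O.[Br-:6]`, and it saw which bonds change. What it lacked was any number from the calculation. The change drawn is a substitution of halide by a carboxylate. In the drawn structures O1 is an oxygen of the carboxylate on C7, and C8 is the methylene carbon of the bromoethane, bonded to Br6. O1-C8 forms and C8-Br6 breaks.

What has to be estimated from this drawing alone? The height of the barrier comes foremost. The forecaster reasoned that a carboxylate should be a weak nucleophile because its charge is shared over two oxygens. It expected some stabilisation of that charge by the nearby amide group to be lost at the saddle point. The methyl group on C8 should add a small further cost. The forecaster thought that the attraction between the partners would count in the reference, and that the barrier would stand clear above it. From these costs the forecaster inferred one figure for the barrier.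

The geometry needs an estimate of its own. The forecaster reasoned that a weak oxygen nucleophile and a good leaving group would need real stretching of C8-Br6. It expected O1-C8 to remain clearly longer at the transition state than in the finished ester. It guessed one length for each bond.

What can test these estimates? The neural network potential OrbMol v2 provided energies and coordinates. The zero is the two partners' complex, with gas-phase free energy (low modes after Grimme, 298 K, 1 atm), unless said otherwise.

How high does the barrier lie, then? The computation returns a barrier of 15.3 kcal/mol. The blind guess of 20.0 kcal/mol for the barrier lay 4.7 kcal/mol too high. The path began from a single initial conformer.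

How far have the bonds at O1 and C8 changed at the saddle point? Charges and Wiberg bond orders are from GFN2-xTB. The computed structure carries O1-C8 with a bond order of 0.29 in the transition structure, C8-Br6 with a bond order of 0.53 and C7-O1 with a bond order of 1.43.

And where does the charge go? The substrate has given up charge at the transition state, and the bromoethane has taken up charge at the saddle point.

That leaves the distances themselves. Two pictures describe the carbon-bromine bond: C8-Br6 measuring 1.99 Å at the start of the path and C8-Br6 measuring 2.47 Å at the saddle. The forecast of 2.36 Å for C8-Br6 turned out 0.11 Å too short. For the new bond to C8, the computed structures have O1-C8 measuring 1.44 Å at the product end and O1-C8 measuring 2.06 Å at the saddle point. The guess of 1.98 Å for O1-C8 was 0.08 Å too short. The potential aims to copy ωB97M-V in def2-TZVPD.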